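As drawn in `CC/[CH:2]=[N+:5](/C)[O-:6].N#C[C:7](C#N)=[CH2:9]>>CC[C@H:2]1[N:5](C)[O:6][C:7](C#N)(C#N)[CH2:9]1`, an ethyl group and one hydrogen sit on C2, a methyl group sits on N5, O6 is a terminal oxygen, two cyano groups sit on C7, and C9 is a methylene end. As drawn, from left to right, this step is a 1,3-dipolar cycloaddition of a nitrone to an alkene.

The left side holds two separate molecules. The nitrone is an open array of C2, N5 and O6, with a double bond between C2 and N5, a formal positive charge on N5 and a formal negative charge on O6. The alkene has a double bond between C7 and C9, and all its substituents other than hydrogen stand on C7. The right side holds one neutral molecule, a saturated five-membered ring in which N5 and O6 are neighbours. Two bonds form: C2-C9 joins the ethyl-bearing carbon to the methylene end, and O6-C7 joins the oxygen to the dicyano carbon. C2-N5 drops to a single bond, and C9-C7 drops to a single bond. The formal charges of the nitrone are absent from the product. In the product, C2 carries four different neighbours, namely hydrogen, the ethyl group, N5 and C9, and it is drawn as a stereocentre of one defined configuration.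

The geometries come from B3LYP-D3(BJ)/def2-SVP and stay the same at both levels; by reaction energy is meant the difference between the separate, relaxed molecules of the two sides; electronic energies in the gas phase are used throughout. The reaction energy of this step is -25.4 kcal/mol at M06-2X/def2-TZVP, -27.7 kcal/mol at ωB97M-V/def2-TZVP: a shift of -2.3 kcal/mol. Within the class, over 482 counted steps, the median shift is -1.6 kcal/mol and eight of ten fall between -2.5 kcal/mol and -0.8 kcal/mol; among those counted, this step lies inside that span. With a further step of this class in hand, the estimate of the reaction energy at ωB97M-V/def2-TZVP is the value at M06-2X/def2-TZVP less 1.6 kcal/mol, usually to within 0.9 kcal/mol, as far as that span reaches from the median; that margin is on the change of level alone. On this step: -25.4 kcal/mol less 1.6 kcal/mol gives -27.0 kcal/mol, where ωB97M-V/def2-TZVP gives -27.7 kcal/mol; the two values lie 0.7 kcal/mol apart, inside the margin.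

How often such an estimate holds was counted on some computed cases of the class; for further cases it may hold less often.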